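`C[Si-:2](C)[S@H+:7]C1(c2cccc(Cl)c2)CC1>>C[SiH:2](C)[S:7]C1(c2cccc(Cl)c2)CC1`

`CC(C)C1([S@H+:7][Si-:2](C)C)CC1>>CC(C)C1([S:7][SiH:2](C)C)CC1`

As drawn, from left to right, either reaction is a shift of a hydrogen from sulfur to silicon in the Lewis adduct of a silylene with a single thiol molecule, the second half of the insertion into the S-H bond, computed in the gas phase.

The 3-chlorophenyl member and the isopropyl member share one reacting core. Si2 carries two methyl groups and a formal negative charge, and it is bonded to S7, which carries a formal positive charge. S7 has three bonds: to Si2, to the hydrogen H7 and to one carbon of a cyclopropane ring. That ring carbon bears no hydrogen; its four bonds go to S7, to the two ring methylene groups and to the group that varies. In both reactions, Si2-H7 forms and S7-H7 breaks in the same step. Si2-S7 is drawn as a single bond on both sides of the arrow, and the cyclopropane ring and the methyl groups on Si2 stay as they are. The one group changed is the substituent on the ring carbon next to S7. In the 3-chlorophenyl member it is a benzene ring with chlorine meta to the point of attachment; in the isopropyl member it is a carbon bearing two methyl groups and one hydrogen. Each product is a neutral molecule with no formal charges: Si2 bears two methyl groups, the former H7 and S7, and S7 has two bonds, to Si2 and to the ring carbon.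

Gaps of 1.0 kcal/mol or less are left uncalled; a barrier means, for both members, the height above the reactant at its lowest located minimum; every barrier below is computed at B3LYP-D3(BJ)/def2-SVP in the gas phase; each structure is optimised at B3LYP-D3(BJ)/def2-SVP, and the harmonic frequencies are computed on it at the same level; for the free energies every molecule counts as an ideal gas at 1 atm and 298.15 K. In electronic energy the calculation gives 10.5 kcal/mol for the 3-chlorophenyl member and 11.1 kcal/mol for the isopropyl member; at 0.6 kcal/mol apart the two are too close to call. In free energy the barrier is 7.5 kcal/mol for the 3-chlorophenyl member and 9.7 kcal/mol for the isopropyl member: the 3-chlorophenyl member has the lower barrier, by 2.2 kcal/mol. The change from electronic energy to free energy moves the 3-chlorophenyl member's barrier by -3.0 kcal/mol and the isopropyl member's by -1.4 kcal/mol; taken as the isopropyl member's barrier less the 3-chlorophenyl member's, the gap is +0.6 kcal/mol in electronic energy and +2.2 kcal/mol in free energy, a move of 1.6 kcal/mol. Among 123 counted pairs that 117 reactions of the class form, the sizes of the moves have these medians: 2.3 kcal/mol for a barrier, 0.4 kcal/mol for a gap; for eight of ten gaps the move is 0.9 kcal/mol or less; 50 of the pairs have a gap that is called in electronic energy: in free energy the order is kept in 41 of these, turned round in none and too close to call in 9; the class's count takes in this pair too. Where a further pair of the class comes in, carry the gap over from electronic energy to free energy unchanged and allow 0.9 kcal/mol, which covers eight cases of ten; against a gap's 0.4 kcal/mol, a barrier's own median move is 2.3 kcal/mol: twice as much or more; these numbers leave aside how near the harmonic treatment comes to the truth. The gap of this pair moves by 1.6 kcal/mol, which lies beyond the 0.9 kcal/mol that covers eight cases of ten; the order of the two is too close to call in electronic energy and called in free energy, with the 3-chlorophenyl member the lower.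

How often such an estimate holds was counted on some computed cases of the class; for further cases it may hold less often.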